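Begin at the reactant end of the path, before any bond has started to change. You are looking at this reaction: `C[Si:2](C)(C)[C@H:8]1[CH:7]=[CH:6][CH:3]=[C:1]1c1ccoc1>>C[Si:2](C)(C)[C@@:1]1(c2ccoc2)[CH:8]=[CH:7][CH:6]=[CH:3]1`. As drawn, from left to right, this step is a [1,5]-sigmatropic shift of a silyl group around a cyclopentadiene ring.

What do you have in the reactant? A five-membered carbon ring, made up of C1, C3, C6, C7 and C8. Two double bonds stand in that ring, one between C1 and C3 and one between C6 and C7, and the single bond C3-C6 joins them. C8 is the one saturated ring carbon. It carries a hydrogen and the trimethylsilyl group, whose silicon atom is Si2. Besides its bond to C8, Si2 holds three methyl groups.

And what sits next door? C1 is a ring neighbour of C8, and it bears no hydrogen. Its substituent is a furan ring, bonded through a ring carbon one atom removed from the oxygen. C3, C6 and C7 each carry one hydrogen.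

Which bonds have to change? Look at the silicon atom. Si2 travels from C8 to the adjacent ring carbon C1: Si2-C8 breaks, and Si2-C1 forms. That is one bond broken and one bond made, and the hydrogen on C8 and the furan ring on C1 stay where they are. The rest of the change lies inside the five-membered ring. C8-C7 rises to a double bond. C3-C6 rises to a double bond. C1-C3 drops to a single bond. C6-C7 drops to a single bond.

What do you find at the product end? The ring is still five-membered and still holds two double bonds, now between C7 and C8 and between C3 and C6, and the single bond C6-C7 joins them. C1 has become the saturated ring carbon. It bears two substituents and no hydrogen: the trimethylsilyl group and the furan ring. C8 is now a doubly bonded ring carbon with its one hydrogen. Neither structure carries a formal charge, and the two are isomers, with the same atoms in both.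

Energies are electronic, at B3LYP-D3(BJ)/def2-SVP in the gas phase, counted from the minimum at the reactant end of the path; how far a bond has come means the share made of its change in Wiberg bond order between the path's two ends. This step's barrier is 17.4 kcal/mol and its reaction energy +6.4 kcal/mol. The saddle point has Si2-C1 at 2.25 Å (bond order 0.35) and Si2-C8 at 2.23 Å (bond order 0.37). The 152 steps of its class, computed alike, have a median of 51% for how far the two forming and breaking bonds have come at the saddle point, and eight of ten lie between 49% and 54%; here it is 50% on the mean: this step lies at the lower edge of that span, within a point of its end. Up to a reaction energy of +1.4 kcal/mol, their median, these steps make up the half with the lower reaction energies, with saddle points at a median of 50%; the other half at 52%: in this class the bonds have come less far at the saddle points of the steps with the lower reaction energies; this step is of the half with the higher reaction energies. Three classes computed alike, in the order of their median reaction energies, each with that median and with the median of how far the bonds have come at its saddle points: an intramolecular Diels-Alder reaction, 166 steps: -36.3 kcal/mol, 35%; a rearrangement of an isocyanide to a nitrile, 195 steps: -19.3 kcal/mol, 61%; this step's class, 152 steps: +1.4 kcal/mol, 51%. On a next step of this step's class allow for 3 points to either side of the class's median: eight of ten or more of its steps lie within that; less far the lower that next step's reaction energy.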